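`CO[C:9]1=[C:7](OC(C)=O)[CH2:4][O:5][C:6](=O)[CH2:8]1`

The starting ring carries a methoxy group on C9 and an acetoxy group on C7, the two carbons of its one carbon-carbon double bond, and the reaction as drawn is `CO[C:9]1=[C:7](OC(C)=O)[CH2:4][O:5][C:6](=O)[CH2:8]1>>CO[C:9]([C:7](OC(C)=O)=[CH2:4])=[CH2:8].O=[C:6]=[O:5]`. The step drawn here, read from left to right, is a retro-hetero-Diels-Alder loss of carbon dioxide from a 3,6-dihydro-2-pyranone to a diene.

Walking round the ring of the starting material gives six atoms: C9, C7, C4, O5, C6 and C8. C4 is a methylene carbon between C7 and the ring oxygen O5. C8 is a methylene carbon between C9 and C6. C6 is the carbonyl carbon of a cyclic ester: it holds a doubly bonded oxygen outside the ring, a single bond to O5 and a single bond to C8. So each of the two methylene carbons stands between a carbon of the double bond and one end of the ester link. The acetoxy group is an ester as well, but it stands outside the ring, tied to C7 through its oxygen. No bond within the acetoxy group or the methoxy group changes, and no hydrogen moves.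

Two ring bonds break: C8-C6 and C4-O5. C6 and O5 stay bonded to each other and leave the ring as one unit. O5-C6 rises to a double bond, so C6 now bears two doubly bonded oxygens, and this unit is the carbon dioxide. In the other product, C8-C9 and C7-C4 each rise to a double bond, and C9-C7 drops to a single bond. The new molecule is an open chain of four carbons with a methylene end at C8 and another at C4, while C9 keeps its methoxy group and C7 its acetoxy group.

Counted from the reactant at its lowest located minimum; in this class one molecule passes through the saddle point; all at B3LYP-D3(BJ)/def2-SVP in the gas phase, the geometries and harmonic frequencies too. Added here is the change in zero-point energy, the energy that a molecule's vibrations keep even at absolute zero. This reaction's barrier: 32.1 kcal/mol in electronic energy, 29.9 kcal/mol with zero-point energy; the correction is -2.2 kcal/mol. Four in five of 491 counted reactions of the class show a correction from -2.8 kcal/mol to -2.1 kcal/mol, median -2.5 kcal/mol. Among these reactions a correction of -2.5 kcal/mol brought the electronic barrier to the one with zero-point energy, within a margin of 0.4 kcal/mol, in at least four cases in five. For this reaction the median correction gives 29.6 kcal/mol, the computed barrier 29.9 kcal/mol: a gap of 0.3 kcal/mol, inside the margin.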